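Student: Which bonds change in this step, and between which atoms?

Tutor: Read the groups at the reacting atoms off the drawing: `CC(=O)OC[C@@:6]1([N+:7](C)(C)[O-:9])CC[CH2:2]1>>CC(=O)OC[C:6]1=[CH:2]CC1.C[N:7](C)[OH:9]`. As drawn, from left to right, this step is a Cope elimination. The reactant `CC(=O)OC[C:6]1([N+:7](C)(C)[O-:9])CC[CH2:2]1` is built on a four-membered carbon ring. C6, one atom of that ring, carries an acetoxymethyl group and N7. The reactant is an amine oxide: N7 bears two methyl groups and O9, with a formal positive charge on N7 and a formal negative charge on O9. C2, the ring neighbour of C6, is a ring methylene, and H2 is one of its two hydrogens. C6-N7 breaks. H2 passes from C2 to O9: H2-C2 breaks and H2-O9 forms. C2-C6 rises to a double bond. Two molecules emerge. One is `CC(=O)OC[C:6]1=[CH:2]CC1`, a cyclobutene with the acetoxymethyl group on the alkene carbon C6 and one hydrogen on C2. The other is `CN(C)O`, a neutral dimethylhydroxylamine. One level serves throughout, B3LYP-D3(BJ)/def2-SVP, and the energies are electronic; no structure was relaxed in a solvent model: each such model acts on the gas-phase geometries as they are; barriers are heights above the reactant at its lowest located minimum. For this step a barrier of 21.4 kcal/mol in the gas phase stands beside one of 23.9 kcal/mol in a conductor-like polarizable continuum model of toluene; that makes a shift of +2.5 kcal/mol. Across the 73 steps counted in this class, the median shift of the barrier is +2.4 kcal/mol; eight of ten lie between +1.4 kcal/mol and +3.0 kcal/mol; this step belongs to those counted and lies within that span. As for a further step of this class, the class's rule gives that step's barrier in the conductor-like model of toluene as the one in the gas phase plus 2.4 kcal/mol, the margin being 1.0 kcal/mol (so far does the span reach from its median); the margin is on the shift alone, not on how true the continuum model is. With this step's own numbers the rule reads 21.4 kcal/mol plus 2.4 kcal/mol, or 23.8 kcal/mol; the barrier computed in the conductor-like model of toluene is 23.9 kcal/mol, so that 0.1 kcal/mol lies between the two, inside the margin; had nothing been added, 2.5 kcal/mol would lie between the two. B3LYP-D3(BJ)/def2-SVP puts this step's gas-phase barrier too low: on the same geometries ωB97M-V/def2-TZVP gives 31.3 kcal/mol.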